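Step as drawn, for later: `[CH:5]#[N+:8][O-:2].C[N:9](C)/[CH:3]=[CH:1]/C=O>>C[N:9](C)[C@@H:3]1[CH:5]=[N:8][O:2][C@H:1]1C=O`. In the left-hand molecule, C5 carries one hydrogen beside its triple bond to N8, and there is no substituent anywhere. N8 bears the formal plus charge and the terminal O2 the formal minus charge. In the right-hand molecule, C3 carries the dimethylamino group through N9, plus one hydrogen, and C1 carries a formyl group, plus one hydrogen. These two groups are drawn trans across C3-C1.

As drawn, from left to right, this step is a 1,3-dipolar cycloaddition of a nitrile oxide to an alkene.

C5-C3 forms, joining the carbon end of the nitrile oxide to the alkene carbon with the dimethylamino group. O2-C1 forms, joining the oxygen end to the alkene carbon with the formyl group. C3-C1 drops to a single bond. C5-N8, drawn triple on the left, is drawn double on the right. N8-O2 and N9-C3 are drawn single on both sides of the arrow. The formyl group and the two methyl groups take part in none of the changing bonds. At the saddle point, five of the labelled atoms, C5, N8, O2, C1 and C3, form a ring, N9 lies outside it, and the formyl group's carbonyl is s-cis to the reacting double bond beside it.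

New in the product is a five-membered ring with one nitrogen and one oxygen side by side, and the formal charges are gone. C3 now bears the dimethylamino group, C5 and a hydrogen; C1 bears the formyl group, O2 and a hydrogen. Both are drawn as stereocentres.

Barriers from the separated molecules, in electronic energy, in the gas phase, on geometries optimised at B3LYP-D3(BJ)/def2-SVP. The barrier of this step: 23.8 kcal/mol at B3LYP/def2-SVP; 17.6 kcal/mol at B3LYP-D3(BJ)/def2-SVP; the move, -6.2 kcal/mol. Its class, 1,453 steps computed alike, has a median of -7.7 kcal/mol for that change, with eight of ten from -9.1 kcal/mol to -6.3 kcal/mol: this step lies over the upper end of that span. In eight of ten or more of these steps the class's median, added to the barrier at B3LYP/def2-SVP, gave the barrier at B3LYP-D3(BJ)/def2-SVP to within 1.4 kcal/mol: on a next step of the class computed alike allow for that much. For this step the sum did not come within the allowance: 16.1 kcal/mol, 1.5 kcal/mol from its barrier at B3LYP-D3(BJ)/def2-SVP.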